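Beside the reacting atoms of `C/[C:5](=[CH:3]/[C:2](c1cccc([N+](=O)[O-])c1)=[O:6])[O:1][SiH3:7]>>C[C:5](/[CH:3]=[C:2](/c1cccc([N+](=O)[O-])c1)[O:6][SiH3:7])=[O:1]` sit a methyl group on C5 and a meta-nitrophenyl group on C2, and between these two carbons stands C3, which carries one hydrogen.

The step drawn here, read from left to right, is a 1,5-shift of a silyl group between the two oxygens of a silyl enol ether of a 1,3-dicarbonyl compound.

In the reactant, C5 is bonded to the methyl group and to O1, and it is joined to C3 by a double bond. O1 carries the silyl group, whose silicon, Si7, bears three hydrogens. As drawn, O1 and C2 stand cis on the double bond at C3. C3 is joined to C2 by a single bond, and C2 is the carbon of a ketone with O6 as its oxygen. The nitro group stands meta on the benzene ring to the ring carbon attached to C2. The chain of atoms O1, C5, C3, C2 and O6 has an oxygen at each end, and Si7 passes from O1 to O6. O1-Si7 breaks and O6-Si7 forms. C5-O1 rises to a double bond, which makes C5 the carbon of a ketone in the product. O6-C2 drops to a single bond. C2-C3 rises to a double bond, and C3-C5 drops to a single bond. In the product, O6 and C5 stand cis on the double bond at C2, and O6 carries the silyl group.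

The geometries are those optimised in the gas phase, and a solvent model enters by single-point energies on them; every barrier is taken from the reactant at its lowest located minimum; all barriers rest on electronic energies from B3LYP-D3(BJ)/def2-SVP. From a conductor-like polarizable continuum model of acetonitrile to the SMD (solvation model based on density) continuum model of acetonitrile this step's barrier goes from 3.1 kcal/mol to 2.8 kcal/mol; the shift with the change of model is -0.3 kcal/mol. Looking at all 171 counted steps of this class, the same change of model shifts the barrier by -0.2 kcal/mol in the median, and by -0.3 kcal/mol to -0.2 kcal/mol in eight of ten; this step is one of the counted; it lies at the lower edge of that span. If a further step of this class is in question, take 0.2 kcal/mol off its barrier in the conductor-like model of acetonitrile to estimate the one in the SMD model of acetonitrile; the margin that goes with the estimate is 0.1 kcal/mol, the span's greatest distance from the median; the margin takes up the spread of the shift: how near a continuum model comes to a real solvent is another matter. Carried out on this step, the rule gives 3.1 kcal/mol less 0.2 kcal/mol, that is 2.9 kcal/mol, beside 2.8 kcal/mol computed in the SMD model of acetonitrile; the gap, 0.1 kcal/mol, lies inside the margin; had nothing been taken off, 0.3 kcal/mol would lie between the two.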